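`Cl[C:8]#[N+:4][O-:9].O=[N+]([O-])/[CH:6]=[CH:2]/C1CC1`

Five atoms carry everything that changes here: C8, N4 and O9 of `Cl[C:8]#[N+:4][O-:9]`, and C2 and C6 of `O=[N+]([O-])/[CH:6]=[CH:2]/C1CC1`. In the first molecule C8 bears a chlorine and is drawn with a triple bond to N4, which is positively charged and holds the negatively charged O9. In the second, C2 bears the cyclopropyl group and C6 the nitro group, with a double bond between the two carbons. The product `O=[N+]([O-])[C@@H:6]1[O:9][N:4]=[C:8](Cl)[C@H:2]1C1CC1` is a ring of five members in which these same atoms are joined in a circle.

What do the drawings demand? Two bonds form: C8-C2 is a new bond between carbons, and O9-C6 is a new bond from oxygen to the carbon that carries the nitro group. C8-N4 drops to a double bond. C2-C6 drops to a single bond. At the transition state the reacting atoms form a ring of five atoms.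

The drawings leave several things open, and I will take none of them on trust. Does the path hold a resting place between reactants and product? Where on the path does the transition state lie? How high is it? And where do the two new bonds stand at each end of the change?

To speak of how far a bond has come, one has to know how it is gauged: the bond orders are of Wiberg's kind, in the IAO basis and the charges are IAO charges. To speak of heights, one has to know the convention: energies are given in electronic energy at B3LYP-D3(BJ)/def2-SVP in the gas phase, unless something else is named, and a barrier is counted from the complex of the two partners.

On the matter of a resting place, the path runs in one stage.

Now the reactant end. What has to be known there is the distance across each of the two gaps and the energy already spent. In the calculation, at 1% of the stretch of the path in which the bonds change the electronic energy at B3LYP-D3(BJ)/def2-SVP in the gas phase is 6.7 kcal/mol above the complex of the two partners, with C8-C2 at 2.57 Å (bond order 0.06), O9-C6 at 2.61 Å (0.04).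

The next thing to ask about is the top. As for its place, the transition state comes at 29% of the stretch of the path in which the bonds change, and judged by how far the bond changes have come, the transition state is early. What does the ring look like at that place? The optimised path shows that at 29% of the stretch of the path in which the bonds change the electronic energy at B3LYP-D3(BJ)/def2-SVP in the gas phase is 11.3 kcal/mol above the complex of the two partners, with C8-C2 at 2.20 Å (bond order 0.29), O9-C6 at 2.35 Å (0.19). The height of the saddle point comes out as a barrier of 11.3 kcal/mol in electronic energy above the complex of the two partners at B3LYP-D3(BJ)/def2-SVP in the gas phase. A sceptic wants a second opinion on the same geometry, and the second level yields a barrier of 13.9 kcal/mol in electronic energy above the complex of the two partners at ωB97M-V/def2-TZVP//B3LYP-D3(BJ)/def2-SVP in the gas phase.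

Beyond the top, what can be said of each new bond by itself? For the carbon-carbon contact, C8-C2 is half changed at 43% of the stretch of the path in which the bonds change. For the contact from oxygen, O9-C6 is half changed at 58% of that stretch.

What remains is the product end, where the question is again the two lengths, the two bond orders and the energy: at 73% of the stretch of the path in which the bonds change the electronic energy at B3LYP-D3(BJ)/def2-SVP in the gas phase is 13.3 kcal/mol below the complex of the two partners, with C8-C2 at 1.66 Å (bond order 0.86), O9-C6 at 1.89 Å (0.67).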